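The forecaster could see the structures, the bonds that change, the level and the medium; it could see no number of the calculation. The step as drawn is `Cc1[nH]c(/C=C2\C(=O)Nc3ccc(F)cc32)c(C)c1NC(=O)C[N@H+:11](C(C)(C)C)[C@:1](Oc1ccccc1)(OC(C)(C)C)[O-:5].[nH:9]1[c:6](=[O:4])cccc1>>C1(=C/c2[nH]c(c(NC(C[N:11](C(C)(C)C)[C@:1]([OH:5])(Oc3ccccc3)OC(C)(C)C)=O)c2C)C)/C(=O)Nc2c1cc(cc2)F.c1ccc[n:9][c:6]1[OH:4]`. In kind, the step is a proton relay through 2-pyridone that turns a zwitterionic tetrahedral adduct into the neutral one.

In the substrate, the tetrahedral carbon C1 carries O5, N11, a phenoxy oxygen and a tert-butoxy oxygen. N11 bears the positive charge and carries H11, a tert-butyl group and a methylene group. O5 bears the negative charge. In the pyridone, H9 is bonded to the ring nitrogen N9, and O4 is the carbonyl oxygen on C6. Between the two sides of the drawing, O5-H9 and H11-O4 form, N11-H11 and N9-H9 break, and O4-C6 drops to a single bond.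

The forecaster pictured the pyridone as a shuttle for both protons. It reasoned that an ammonium and an alkoxide on adjacent bonds would be very unstable. Removing that separation of charge should release a great deal of energy despite the cost of the less favourable tautomer. The forecaster judged that O5 and N11 across C1 would suit the nitrogen-carbon-oxygen edge of the pyridone. It expected an early, low barrier on these two counts.

For the bonds, the forecaster reasoned that the alkoxide was the strongest base present. H9 should therefore go over to O5 first. N9-H9 should be clearly elongated at the saddle point. The forecaster reasoned that negative charge gathering on the pyridone would make O4 a stronger base. O4 should then pull H11 from N11. H11-O4 should be short at the transition state, with H11 not fully transferred.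

The source of both geometries and energies is a neural network potential, OrbMol v2. The measure is gas-phase electronic energy, from the starting minimum, except where stated; in that minimum the molecules form a single complex. The computation yields an 8.3 kcal/mol barrier. The blind guess of 3.0 kcal/mol for the barrier was 5.3 kcal/mol too low. The path began from a single starting conformer.

The Wiberg bond orders were computed with GFN2-xTB. The bonds can now be taken proton by proton. H9 is bonded to N9 in the reactant and to O5 in the product. The reactant has N9-H9 at 1.03 Å at the path's reactant end, and the computed saddle point shows N9-H9 at 1.19 Å at the saddle. The forecast of 1.35 Å for N9-H9 came out 0.16 Å too long. The same bond shows an N9-H9 bond order of 0.54.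

On the oxygen side of H9, the saddle point shows O5-H9 measuring 1.32 Å in the transition state, with an O5-H9 bond order of 0.34. The product shows O5-H9 at 1.00 Å at the path's end.

The second proton, H11, is bonded to N11 in the reactant and to O4 in the product. On the nitrogen side, the reactant has N11-H11 at 1.05 Å at the path's reactant end. The transition state has an N11-H11 separation of 1.69 Å in the transition structure, with an N11-H11 bond order of 0.12. N9-H9 in the transition state, 1.19 Å, is shorter than N11-H11, 1.69 Å.

The heavy atoms have their share in the picture as well. At C1, which holds both O5 and N11, the saddle point shows a C1-O5 bond order of 1.13 in the transition structure and an N11-C1 bond order of 0.89. In the pyridone ring, the carbonyl carbon and its oxygen show an O4-C6 bond order of 1.23. That same oxygen carries an H11-O4 bond order of 0.72 to H11.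

The remaining distance is the one between H11 and O4. The product shows an H11-O4 separation of 0.99 Å at the path's end, and the saddle point shows H11-O4 at 1.02 Å in the transition structure. The forecast of 1.40 Å for H11-O4 was 0.38 Å too long. The potential imitates ωB97M-V/def2-TZVPD. A correction fitted to DFT on steps of this kind lowered the energy of the saddle point by three tenths of a kcal/mol.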